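Here is the reaction as drawn: `O=[C:2](C(/C=C/c1cn(-c2ccccc2)nc1-c1ccccc1)=O)[O-:9].c1cc([CH2:6][Br:1])ccc1F>>c1cc(-n2cc(c(-c3ccccc3)n2)/C=C/C([C:2](=O)[O:9][CH2:6]c2ccc(cc2)F)=O)ccc1.[Br-:1]`. O9-C6 has to form and C6-Br1 has to break. The step is a displacement of halide from an alkyl halide by a carboxylate.

So what sits on the reacting atoms? C6 is a methylene carbon: it carries Br1 and a benzene ring, and that ring has a fluorine at the para position. O9 is an oxygen of the carboxylate group, bonded to C2. C2 is bonded in turn to a ketone carbonyl carbon, and a carbon-carbon double bond links that carbon to a five-membered ring with two nitrogens. That ring carries two phenyl groups.

You now have three things to ask of the transition state. How close are O9 and C6? How long is C6-Br1? And which partner supplies the electrons?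

Take the lengths. In the fluorobenzyl bromide you find C6-Br1 measuring 1.98 Å at the reactant end of the path. The transition state has 2.05 Å for O9-C6 and 2.47 Å for C6-Br1 at the saddle point. In the product you find O9-C6 measuring 1.47 Å at the path's product end.

Lengths are only one measure, so let us look at the bonding too. For what comes next, charges and Wiberg bond orders were computed with GFN2-xTB. What do the two reacting bonds look like at the transition state? The calculation yields a bond order of 0.29 for O9-C6 at the transition state and a bond order of 0.48 for C6-Br1. And what about the neighbouring bond on the carboxylate side? There you have a bond order of 1.38 for C2-O9.

Which partner gives electrons, then? The substrate has given up charge at the saddle point, and the fluorobenzyl bromide has taken up charge at the transition state.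

Finally, how high is the step? One convention for the energy: gas-phase electronic energy is meant, counted from the complex of both partners, except where stated. A neural network potential named OrbMol v2 produced both geometries and energies. The calculation puts this step at a barrier of 13.4 kcal/mol. The path began from one starting conformer. The potential aims to copy ωB97M-V in def2-TZVPD.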